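`COC(=O)[CH:6]=[N+:4]=[N-:5].C[C:1](C)=[S:9]`

We start with the ring in which the bonds change: five atoms, C6, N4, N5, C1 and S9. On the board the reaction stands as `COC(=O)[CH:6]=[N+:4]=[N-:5].C[C:1](C)=[S:9]>>COC(=O)[C@@H:6]1[N:4]=[N:5][C:1](C)(C)[S:9]1`. As drawn, from left to right, this step is a 1,3-dipolar cycloaddition of a diazo compound to a thiocarbonyl group. Partner A is `COC(=O)[CH:6]=[N+:4]=[N-:5]`, which bears N4, N5 and C6, and partner B is `C[C:1](C)=[S:9]`, which bears C1 and S9.

Let us read the drawing. Two bonds have to form, C6-S9 and N5-C1. C6-N4 drops to a single bond, and S9-C1 drops to a single bond. N4-N5 is drawn double on both sides of the arrow. In partner A, N4 carries a formal plus charge and N5 a formal minus charge. C6 bears the ester group and one hydrogen, and C1 bears two methyl groups. Do the two new bonds form in one go, or does one of them come first? And what does the climb cost?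

We go to the saddle point. The optimised structure has 2.45 Å for C6-S9 and 2.15 Å for N5-C1 at the transition state. At the other end of the path we find C6-S9 at 1.83 Å at the product end of the path and N5-C1 at 1.48 Å. By bond order is meant the Wiberg bond order in the IAO basis, at B3LYP-D3(BJ)/def2-SVP. Which of the new bonds has come further? The bond order of C6-S9 at the transition state, 0.34, and that of N5-C1, 0.35, are about the same. Along the path C6-S9 and N5-C1 change together. The calculation also has a synchronicity of 0.99 at the transition state. Along the path the bonds change in one stage. Where on the path are we? On average the two forming bonds stand at 35% of their change in bond order at the transition state. This is an early transition state. What of the bonds already present in the partners? Here we have a C6-N4 bond order of 1.29 at the transition state, an S9-C1 bond order of 1.48 and an N4-N5 bond order of 2.27.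

Which partner gives electrons as the ring closes? Turning to the frontier orbitals, the gap from the HOMO of partner B to the LUMO of partner A at B3LYP-D3(BJ)/def2-SVP, 3.8 eV, is smaller than the gap from the HOMO of partner A to the LUMO of partner B at B3LYP-D3(BJ)/def2-SVP, 4.9 eV.

Now for energies. The level is ωB97M-V/def2-TZVP//B3LYP-D3(BJ)/def2-SVP in the gas phase and the energies are given in free energy (harmonic, 1 atm), unless something else is named; a barrier is counted from the complex of the two partners. What does it cost to bend each partner into shape? The electronic distortion energy of partner A at B3LYP-D3(BJ)/def2-SVP in the gas phase, 18.6 kcal/mol, is larger than that of partner B, 6.3 kcal/mol. Once bent, the two meet with an electronic interaction energy of -19.0 kcal/mol between the two distorted partners at the transition state at B3LYP-D3(BJ)/def2-SVP in the gas phase.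

How high is the climb? The calculation gives a barrier of 19.5 kcal/mol in free energy (harmonic, 1 atm) above the complex of the two partners at ωB97M-V/def2-TZVP//B3LYP-D3(BJ)/def2-SVP in the gas phase. And where does the step end? The path closes with a reaction energy of -15.8 kcal/mol in free energy (harmonic, 1 atm) between the minima at the two ends of the path at ωB97M-V/def2-TZVP//B3LYP-D3(BJ)/def2-SVP in the gas phase.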